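As drawn in `C/[N:3]=[C:8](\C)[O:6][c:5]1cccc(C(=O)C(F)(F)F)c1>>C[N:3]([C:8](C)=[O:6])[c:5]1cccc(C(=O)C(F)(F)F)c1`, the left-hand structure carries a methyl group on N3 and a second methyl group on C8, and C8 is linked through O6 to C5, a carbon of a benzene ring. The step drawn here, read from left to right, is a Chapman rearrangement.

In the reactant, C8 bears its methyl group, holds N3 through a double bond and holds O6 through a single bond. N3 has two neighbours, its methyl group and C8. O6 also has two neighbours, C8 and C5. C5 belongs to the ring, and each of its two ring neighbours bears a hydrogen. The one substituent on the ring stands meta to C5: a trifluoroacetyl group, a ketone whose carbonyl carbon bears the trifluoromethyl group. This group lies outside the bond changes as drawn and keeps its place on the ring on both sides of the arrow. Neither structure bears a formal charge, no hydrogen changes place, and the two structures are isomers.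

Four bonds change between the labelled atoms. The new bond C5-N3 forms and C5-O6 breaks, so the ring carbon C5 exchanges oxygen for nitrogen as its partner outside the ring. In the same step, O6-C8 rises to a double bond and C8-N3 drops to a single bond. The product is a tertiary amide: N3 now bears three carbons, namely its methyl group, C5 and C8, and O6 is now the carbonyl oxygen on C8.

On geometries from B3LYP-D3(BJ)/def2-SVP throughout: electronic energies in the gas phase, with barriers from the reactant at its lowest located minimum. The barrier of this step: 38.9 kcal/mol at B3LYP-D3(BJ)/def2-SVP; 37.4 kcal/mol at B3LYP-D3(BJ)/def2-TZVP; the move, -1.5 kcal/mol. The 102 steps of its class computed alike show -0.5 kcal/mol in the median for that change, eight of ten between -1.8 kcal/mol and +0.1 kcal/mol: this step lies inside that span. The class's median move, -0.5 kcal/mol, is small: what counts on a next step of this class computed alike is the allowance: the barrier at B3LYP-D3(BJ)/def2-SVP with the median added came within 1.3 kcal/mol of the barrier at B3LYP-D3(BJ)/def2-TZVP in eight of ten or more of these steps. On this step itself 38.9 kcal/mol with the median added gives 38.4 kcal/mol, 1.0 kcal/mol from the 37.4 kcal/mol at B3LYP-D3(BJ)/def2-TZVP: within that allowance.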